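`F[C@H:2]([O:7][CH:4]=[CH2:3])[CH:6]=[CH2:9]`

The ring in which the bonds change has six atoms, C3, C4, O7, C2, C6 and C9, and at the transition state the calculation has it as a chair. In the starting material, `C=CO[C@@H](F)C=C`, these six atoms are still an open chain, labelled as `F[C@H:2]([O:7][CH:4]=[CH2:3])[CH:6]=[CH2:9]`. Walk along it from one end. C3 is a methylene end, double-bonded to C4. C4 carries one hydrogen and is joined to the ether oxygen O7. On its other side, O7 is joined to C2. C2 is a stereocentre, and it holds the one substituent in the molecule: a fluorine, alongside a hydrogen. C2 is also joined to C6, which carries one hydrogen and is double-bonded to C9, the second methylene end. The fluorine therefore sits on a reacting atom, right next to the oxygen and next to the second vinyl group. All the other chain carbons carry hydrogen and nothing else.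

The two methylene ends meet: C3-C9 forms, a new carbon-carbon bond. In the same step O7-C2 breaks, and the oxygen leaves the fluorine-bearing carbon. C4-O7 rises to a double bond, and C3-C4 drops to a single bond. C2-C6 rises to a double bond, and C6-C9 drops to a single bond.

The product is `O=CCC/C=C\F`, labelled as `F/[CH:2]=[CH:6]\[CH2:9][CH2:3][CH:4]=[O:7]`, an open chain of five carbons. One end is an aldehyde, with C4 as its carbon and O7 as its oxygen. C3 and C9 are now two methylene groups in the middle of the chain. The other end is an alkene, C6 and C2. The fluorine stays on C2, now a doubly bonded carbon with one hydrogen, so the stereocentre is gone. As drawn, the fluorine and the carbon chain stand on the same side of that double bond.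

41 reactions that we have computed ourselves make up a card of this reaction's class: each, as drawn, a Claisen-type [3,3]-sigmatropic rearrangement of an allyl vinyl or allyl aryl ether, sulfide or amine, each with a path that joins its two ends; all of them are computed here along the path that passes through a chair-shaped saddle point and forms the new stereogenic double bond in the (Z) form, and start from a 4-substituted allyl vinyl ether. The level is ωB97M-V/def2-TZVP//B3LYP-D3(BJ)/def2-SVP in the gas phase, the energies are electronic, and a barrier counts from the minimum at the reactant end of the path. The card's median barrier is 29.2 kcal/mol, and eight of ten of its barriers lie between 26.7 kcal/mol and 30.9 kcal/mol. How far such an estimate carries, the members show: left out in turn and given the median of the others, they are missed by 1.4 kcal/mol on the mean; for 78% of them the estimate lies within two kcal/mol. For this reaction the estimate, the median of the other members, is 29.0 kcal/mol. Its calculated barrier is 35.3 kcal/mol. This barrier lies over the upper end of the span in which eight of ten of the card's barriers lie. The estimate came out 6.3 kcal/mol too low, a miss larger than the card's mean error of 1.4 kcal/mol. At the saddle point, for C3-C9 eight of ten of the card's reactions have 2.36 Å to 2.49 Å, the card estimates 2.44 Å, and the calculation gives 2.32 Å; for O7-C2 eight of ten of the card's reactions have 1.90 Å to 1.97 Å, the card estimates 1.95 Å, and the calculation gives 1.90 Å. The saddle point is central, judged by how far the bond changes have come.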